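`C/[CH:4]=[C:2](/C)[O:3][B:7](C)C.C[CH:6]=[O:1]`

Bonds to make: C4-C6 and B7-O1; bond to break: O3-B7; the drawn step is `C/[CH:4]=[C:2](/C)[O:3][B:7](C)C.C[CH:6]=[O:1]>>C[C@H:4]([C:2](C)=[O:3])[C@@H:6](C)[O:1][B:7](C)C`.

As drawn, from left to right, this step is an aldol addition of a boron enolate to an aldehyde over a ring of six in which boron passes from the enolate's oxygen to the aldehyde's.

Left side, the boron enolate: C4 carries one hydrogen and a methyl group and is double-bonded to C2. C2 carries a further methyl group and O3. O3 is bonded to B7, a boron with two methyl groups of its own. Its partner is acetaldehyde: C6 carries one hydrogen and a methyl group and is double-bonded to O1. Right side, one molecule: a ketone that also holds a boron-oxygen link. The new C4-C6 bond joins the two carbon skeletons. The new B7-O1 bond ties boron to the oxygen of the aldehyde, and O3-B7 is lost. C2-O3 rises to a double bond, giving the ketone carbonyl, with a methyl group and C4 on C2. C4-C2 drops to a single bond, and O1-C6 drops to a single bond. In the product, C4 bears a hydrogen, a methyl group, C2 and C6, while C6 bears a hydrogen, a methyl group, O1 and C4. Both are drawn as stereocentres.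

Each reaction energy is taken between the separate, relaxed molecules of the two sides; one set of geometries, optimised at B3LYP-D3(BJ)/def2-SVP, serves both levels; the comparison is of electronic energies in the gas phase.

The reaction energy of this step is -26.3 kcal/mol at M06-2X/def2-TZVP, -27.2 kcal/mol at ωB97M-V/def2-TZVP; the shift is -0.9 kcal/mol.

In this class, with 54 steps counted, the median shift is -0.7 kcal/mol, with eight of ten between -1.0 kcal/mol and -0.2 kcal/mol; this step, one of those counted, lies inside that span.

Given a further step of the class, take 0.7 kcal/mol off its reaction energy at M06-2X/def2-TZVP to estimate the one at ωB97M-V/def2-TZVP; the margin is 0.5 kcal/mol, that span's farthest reach from its median; the margin is on the shift between the two levels alone, not on how accurate either level is.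

This step by the rule: -26.3 kcal/mol less 0.7 kcal/mol comes to -27.0 kcal/mol; at ωB97M-V/def2-TZVP the calculation gives -27.2 kcal/mol; the difference, 0.2 kcal/mol, is inside the margin.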